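The first partner, `C=CC[N+:6](=[CH2:2])[O-:5]`, carries a positive formal charge on N6 and a negative one on O5. N6 is drawn with a double bond to the methylene carbon C2 and also bears an allyl group, whose own double bond takes no part in the reaction. The second partner, `FC(F)(F)[CH:4]=[CH2:9]`, is an alkene in which C4 holds the trifluoromethyl group and C9 is an unsubstituted methylene end. In the product `C=CC[N:6]1[CH2:2][C@H:4](C(F)(F)F)[CH2:9][O:5]1` the atoms C2, C4, C9, O5 and N6 make up a ring, the trifluoromethyl group sits on the ring carbon C4, and both formal charges are gone.

Two new bonds are needed for this: C2-C4 forms between the two carbon atoms, and O5-C9 forms between the oxygen and the methylene end of the alkene. As drawn, C2-N6 drops to a single bond, and C4-C9 drops to a single bond as well. At the transition state the reacting atoms form a ring of five atoms, in the endo arrangement.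

Three questions are open. Where on the path does the transition state lie? How high is it? Do the two new bonds change together or one after the other?

Two conventions come before any number. Throughout, by bond order is meant the Wiberg bond order in the IAO basis. As for the energies, what follows is electronic energy at B3LYP-D3(BJ)/def2-SVP in the gas phase wherever nothing else is named, with each barrier counted from the complex of the two partners.

The path is followed from the reactant end, and the things to look at there are the two distances across which the partners face each other, carbon to carbon and oxygen to carbon. In the calculation, at 1% of the stretch of the path in which the bonds change the electronic energy at B3LYP-D3(BJ)/def2-SVP in the gas phase is 2.5 kcal/mol above the complex of the two partners, with C2-C4 at 2.76 Å (bond order 0.06), O5-C9 at 2.48 Å (0.09).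

The next thing to look for is the top of the energy profile and its place between the two ends of the path. According to the computed path, the transition state comes at 51% of the stretch of the path in which the bonds change. The optimised saddle point stands for a 10.4 kcal/mol barrier in electronic energy above the complex of the two partners at B3LYP-D3(BJ)/def2-SVP in the gas phase. A single-point energy on the same geometry yields a 13.4 kcal/mol barrier in electronic energy above the complex of the two partners at ωB97M-V/def2-TZVP//B3LYP-D3(BJ)/def2-SVP in the gas phase.

The question of sequence concerns the carbon-carbon and the carbon-oxygen contact, which differ in the atoms they join and in the groups next to them. Followed by their bond orders, along the path O5-C9 and C2-C4 change together.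

What remains is the product end, where the ring is closed and the two contacts can be read as ordinary ring bonds. For this end the calculation finds that at 100% of the stretch of the path in which the bonds change the electronic energy at B3LYP-D3(BJ)/def2-SVP in the gas phase is 18.5 kcal/mol below the complex of the two partners, with C2-C4 at 1.63 Å (bond order 0.92), O5-C9 at 1.52 Å (0.91).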